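`[N-:9]=[N+:1]=[O:5].C1CC1[CH:6]=[CH2:4]>>C1CC1[C@@H:6]1[N:9]=[N:1][O:5][CH2:4]1`

`[N-:9]=[N+:1]=[O:5].C=CC[CH:6]=[CH2:4]>>C=CC[C@@H:6]1[N:9]=[N:1][O:5][CH2:4]1`

Read from left to right, both reactions drawn here are of one class: each is a 1,3-dipolar cycloaddition of nitrous oxide to an alkene.

One group differs between the two: the cyclopropyl member has a cyclopropyl ring on C6, and the allyl member has an allyl group there. In each alkene, C6 carries one hydrogen and is double-bonded to C4, a methylene end. Nitrous oxide is a chain of three atoms, N9, N1 and O5, with N1 in the middle, a positive formal charge on N1 and a negative one on N9. In both members, two bonds form: O5-C4 and N9-C6. No bond breaks as drawn; O5-N1 drops to a single bond, and so does C4-C6. The changed group thus sits directly on an atom that gains a bond. Each product is a ring of five atoms, C6, N9, N1, O5 and C4, with N9 and N1 double-bonded. The cyclopropyl ring stands intact on C6 of one product, and the allyl group keeps its own double bond on C6 of the other.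

No structure is optimised anew for either level: the geometries are those of B3LYP-D3(BJ)/def2-SVP; which barrier is the lower is said only for gaps over 1.0 kcal/mol; the zero of both barriers is the separated molecules; the barriers are told in electronic energy, in the gas phase.

The cyclopropyl member comes to a barrier of 32.4 kcal/mol at M06-2X/def2-TZVP, the allyl member to one of 31.3 kcal/mol, a gap of 1.1 kcal/mol with the allyl member as the lower.

The cyclopropyl member's barrier stands at 29.7 kcal/mol and the allyl member's at 28.8 kcal/mol at ωB97M-V/def2-TZVP: the two lie 0.9 kcal/mol apart, too close to call.

With the change of level the cyclopropyl member's barrier moves by -2.7 kcal/mol and the allyl member's by -2.5 kcal/mol: the gap (the allyl member's barrier less the cyclopropyl member's) goes from -1.1 kcal/mol to -0.9 kcal/mol and so moves by 0.2 kcal/mol.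

Across 107 counted pairs of 124 reactions in this class, a gap moves by 0.2 kcal/mol in the median where a barrier moves by 3.0 kcal/mol (sizes alone), and by 0.3 kcal/mol or less in eight pairs of ten; among the 56 pairs with a called gap at M06-2X/def2-TZVP the order is the same at ωB97M-V/def2-TZVP for 52, the other way round for none and too close to call for 4; this pair is one of those counted.

For a further pair of this class, carry the gap over from M06-2X/def2-TZVP to ωB97M-V/def2-TZVP unchanged and allow 0.3 kcal/mol, which covers eight cases of ten; against a gap's 0.2 kcal/mol, a barrier's own median move is 3.0 kcal/mol: twice as much or more; these numbers are on the change of level alone, not on how true either level is.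

Here the gap moves by 0.2 kcal/mol and so lies within the 0.3 kcal/mol that eight of ten keep; the order of the two is called at M06-2X/def2-TZVP and too close to call at ωB97M-V/def2-TZVP.

How often such an estimate holds was counted on some computed cases of the class; for further cases it may hold less often.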